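A: Which bonds have to be made and broken in `C[C:6]#[N+:10][CH-:4]/[C:9](C)=[C:3](/C1CCC1)[CH3:5]>>C/[CH:6]=[N:10]/[CH:4]=[C:9](/C)[C:3](C1CCC1)=[CH2:5]`?

B: H5-C6 has to form and H5-C5 has to break. The step drawn here, read from left to right, is a [1,6] shift of hydrogen from a methyl group, cis to the dipole on the far carbon of the vinyl group, to the nitrile carbon of a C-vinyl nitrile ylide, giving a 2-azatriene. In the reactant, C6 carries a methyl group and is drawn with a triple bond to N10, which bears the formal positive charge. N10 is bonded to C4, which holds one hydrogen and the formal negative charge. C4 is bonded to C9, and C9 carries another methyl group and a double bond to C3. C3 bears a cyclobutyl group and C5, the methyl carbon that holds H5. In the product, the former H5 sits on C6, and the drawing shows no formal charges. C6 now has one hydrogen, its methyl group and a double bond to N10. C9-C4 rises to a double bond, C3-C9 drops to a single bond, and C5-C3 rises to a double bond. C5 ends as a methylene end.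

The structures are the gas-phase ones throughout, and a solvent model is laid on them in single-point calculations; as its zero a barrier has the reactant at its lowest located minimum; barriers are told in electronic energy, at B3LYP-D3(BJ)/def2-SVP. From the gas phase to a conductor-like polarizable continuum model of toluene this step's barrier goes from 12.0 kcal/mol to 12.6 kcal/mol; that makes a shift of +0.6 kcal/mol. In the class as counted, 166 steps, the shift of the barrier has +0.6 kcal/mol as its median and +0.4 kcal/mol to +0.8 kcal/mol as the span of eight in ten; this step does not belong to those counted and lies within that span. If a further step of this class is in question, the class's rule gives that step's barrier in the conductor-like model of toluene as the one in the gas phase plus 0.6 kcal/mol, in most cases within 0.2 kcal/mol, the farthest that the span runs from its median; what the margin covers is the shift's spread among the counted steps, not a model's error. Put to this step, the rule gives 12.0 kcal/mol plus 0.6 kcal/mol, or 12.6 kcal/mol: to the tenth the barrier computed in the conductor-like model of toluene; had nothing been added, 0.6 kcal/mol would lie between the two.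

How often such an estimate holds was counted on some computed cases of the class; for further cases it may hold less often.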